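Let's put the step on the board: `c1csc(/[CH:5]=[CH:2]/[CH:8]=[CH2:7])c1.CO/[CH:6]=[CH:1]/C#N>>CO[C@@H:6]1[C@H:5](c2cccs2)[CH:2]=[CH:8][CH2:7][C@H:1]1C#N`. Two bonds have to be made, C7-C1 and C5-C6, and with them a ring of six carbons closes. C7-C8, C2-C5 and C1-C6 each drops to a single bond, and C8-C2 rises to a double bond. C5 carries the thiophene ring, C6 the methoxy group and C1 the cyano group. As drawn, from left to right, this step is a Diels-Alder reaction. At the transition state the reacting atoms form a ring of six atoms, and its shape is exo, with the cyano group as the reference group.

One saddle point stands between these two ends, and we want to say how high it is. What do we mean by that height? Which kind of energy do we quote, and how far apart do the quoted values lie? And where does the step end?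

We fix a convention before we write any energy down: the level is ωB97M-V/def2-TZVP//B3LYP-D3(BJ)/def2-SVP in the gas phase, the energies are given in electronic energy and a barrier is counted from the separated molecules, unless something else is named. On that footing the saddle point comes with a 26.0 kcal/mol barrier in electronic energy above the separated molecules at ωB97M-V/def2-TZVP//B3LYP-D3(BJ)/def2-SVP in the gas phase.

Now we go from one kind of energy to the next, line by line. Zero-point energy comes in, and we write a 27.4 kcal/mol barrier in electronic energy with zero-point energy above the separated molecules at ωB97M-V/def2-TZVP//B3LYP-D3(BJ)/def2-SVP in the gas phase. Enthalpy takes the following line with a 26.7 kcal/mol barrier in enthalpy above the separated molecules at ωB97M-V/def2-TZVP//B3LYP-D3(BJ)/def2-SVP in the gas phase. Beside it we note the comparison with the geometry method: at B3LYP-D3(BJ)/def2-SVP in the gas phase, enthalpy in place of electronic energy moves the barrier, counted from the separated molecules, by 0.7 kcal/mol: the two values count as about the same.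

Free energy in its harmonic form comes next, as a 40.9 kcal/mol barrier in free energy (harmonic, 1 atm) above the separated molecules at ωB97M-V/def2-TZVP//B3LYP-D3(BJ)/def2-SVP in the gas phase. We can also write that move as a shift: at B3LYP-D3(BJ)/def2-SVP in the gas phase, free energy (harmonic, 1 atm) in place of electronic energy raises the barrier, counted from the separated molecules, by 14.9 kcal/mol.

The treatment of low modes after Grimme gives each vibration an entropy between that of a harmonic oscillator and that of a free rotor, closer to the rotor the softer the vibration, while zero-point energy and enthalpy stay harmonic. With that treatment in place we write a 41.7 kcal/mol barrier in free energy (low modes after Grimme, 1 atm) above the separated molecules at ωB97M-V/def2-TZVP//B3LYP-D3(BJ)/def2-SVP in the gas phase.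

One choice remains on the board, the standard state. Changing it, the harmonic line becomes a 39.0 kcal/mol barrier in free energy (harmonic, 1 M) above the separated molecules at ωB97M-V/def2-TZVP//B3LYP-D3(BJ)/def2-SVP in the gas phase. The line with low modes after Grimme becomes a 39.9 kcal/mol barrier in free energy (low modes after Grimme, 1 M) above the separated molecules at ωB97M-V/def2-TZVP//B3LYP-D3(BJ)/def2-SVP in the gas phase.

Where does the step lead? The path ends with a reaction energy that comes to -23.5 kcal/mol in electronic energy between the minima at the two ends of the path at ωB97M-V/def2-TZVP//B3LYP-D3(BJ)/def2-SVP in the gas phase. We also note a reaction energy that comes to -16.5 kcal/mol in electronic energy between the minima at the two ends of the path at B3LYP-D3(BJ)/def2-SVP in the gas phase.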